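The question is which bonds are made and broken, and between which atoms, in the reaction `C[N+:2](C)([O-:6])[CH2:1]/[CH:7]=[CH:3]/c1ccc(Br)cc1>>C[N:2](C)[O:6][C@H:3](c1ccc(Br)cc1)[CH:7]=[CH2:1]`, and how high its barrier is.

C3-O6 has to be made and C1-N2 has to be broken. As drawn, from left to right, this step is a [2,3]-Meisenheimer rearrangement of an allylic amine oxide.

The reactant `C[N+:2](C)([O-:6])[CH2:1]/[CH:7]=[CH:3]/c1ccc(Br)cc1` is a neutral molecule that carries two formal charges: plus on N2 and minus on O6. N2 has four neighbours: two methyl groups, O6 and the methylene carbon C1. O6 has N2 as its one neighbour. C1 bears two hydrogens and links N2 to C7. C7 and C3 each bear one hydrogen and share the double bond of the chain, drawn trans. C3 also bears the benzene ring, and the ring carries a bromine atom para to C3.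

Along the chain from O6 to C3 stand three atoms between the two ends: N2, C1 and C7. The new bond C3-O6 joins these two ends. C1-N2 breaks in the same step. C7-C1 rises to a double bond, and C3-C7 drops to a single bond. The two methyl groups stay on N2, the nitrogen-oxygen bond stays in place, and no bond of the benzene ring or to bromine changes.

The product `[CH2:1]=[CH:7][C@H:3]([O:6][N:2](C)C)c1ccc(Br)cc1` has lost both formal charges. O6 now links N2 to C3, and N2 is a neutral nitrogen with two methyl groups and O6. C3 now bears four different groups, namely hydrogen, the bromophenyl ring, O6 and C7, and its configuration is drawn as one stereocentre. C1 is now the methylene end of a terminal double bond.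

B3LYP-D3(BJ)/def2-SVP for energies, geometries and harmonic frequencies alike, an ideal gas at 298.15 K and 1 atm; in this class one molecule passes through the saddle point, and barriers count from the reactant at its lowest located minimum. Added here are the changes in zero-point energy and thermal enthalpy and the entropy term, which is minus the temperature times the change in entropy. The barrier goes from 10.3 kcal/mol in electronic energy to 8.5 kcal/mol in free energy: by -1.8 kcal/mol. One molecule keeps its translation and nearly all its rotation: the entropy term alone comes to -0.1 kcal/mol. Over 33 counted reactions of the class: a median of -0.9 kcal/mol, -1.8 kcal/mol to -0.3 kcal/mol for four in five; here it lies at the lower end of that range. For a further reaction of the class: its electronic barrier less 0.9 kcal/mol, margin 0.9 kcal/mol: enough in at least four of five counted reactions. Here: 10.3 kcal/mol less 0.9 kcal/mol leaves 9.4 kcal/mol, against 8.5 kcal/mol computed: 0.9 kcal/mol apart, inside the margin. B3LYP-D3(BJ)/def2-SVP puts this step's electronic barrier too low: on the same geometries ωB97M-V/def2-TZVP gives 22.1 kcal/mol.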